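`C[CH:5]=[N+:9]=[N-:3].C[C:6](C1CC1)=[S:4]`

A methyl group and one hydrogen sit on C5, and a methyl group and a cyclopropyl ring sit on C6, in the reaction `C[CH:5]=[N+:9]=[N-:3].C[C:6](C1CC1)=[S:4]>>C[C@H:5]1[N:9]=[N:3][C@@:6](C)(C2CC2)[S:4]1`. S4 and N3 are terminal atoms and carry no group.

The step drawn here, read from left to right, is a 1,3-dipolar cycloaddition of a diazo compound to a thiocarbonyl group.

What are the two molecules on the left? The diazo compound is a chain of C5, N9 and N3: C5 is double-bonded to N9, N9 carries a formal positive charge and is double-bonded to N3, and N3 carries a formal negative charge. The thiocarbonyl compound is a neutral molecule in which C6 is double-bonded to S4.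

What stands on the right? One neutral molecule with a five-membered ring, running from C5 through N9, N3, C6 and S4 back to C5, with a double bond between N9 and N3. C5 and C6 are both drawn with a set configuration.

Which bonds are new, and which are gone? Two bonds form: C5-S4 and N3-C6. No bond is gone outright: C5-N9 drops to a single bond, and S4-C6 drops to a single bond.

The geometries come from B3LYP-D3(BJ)/def2-SVP and stay the same at both levels; reaction energies are differences between the separate, relaxed molecules of the two sides; electronic energies in the gas phase are used throughout.

At B3LYP-D3(BJ)/def2-SVP this step's reaction energy is -29.5 kcal/mol; at B3LYP-D3(BJ)/def2-TZVP it is -26.4 kcal/mol; that is a shift of +3.1 kcal/mol.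

Over 71 counted steps of this class, shifts run from +2.7 kcal/mol to +4.6 kcal/mol in eight cases of ten, with a median of +3.5 kcal/mol; among those counted, this step lies inside that span.

With a further step of this class in hand, the estimate of the reaction energy at B3LYP-D3(BJ)/def2-TZVP is the value at B3LYP-D3(BJ)/def2-SVP plus 3.5 kcal/mol, allowing 1.1 kcal/mol (how far the span above reaches from its median); what the margin covers is the shift's spread among the counted steps, not the error of either level.

Applied to this step, the rule turns -29.5 kcal/mol into -26.0 kcal/mol (plus 3.5 kcal/mol); at B3LYP-D3(BJ)/def2-TZVP the calculation gives -26.4 kcal/mol; the difference, 0.4 kcal/mol, is inside the margin. This step's reaction energy is better taken from ωB97M-V/def2-TZVP, which on the same geometries gives -35.7 kcal/mol.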